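Start with the groups on the reacting atoms in `C[N+:2](=[CH2:6])[N-:5]C(=O)C(F)(F)F.FC(F)(F)OC[C:3]#[CH:9]>>C[N:2]1[CH2:6][CH:9]=[C:3](COC(F)(F)F)[N:5]1C(=O)C(F)(F)F`. N5 carries the negative charge and a trifluoroacetyl group. Its neighbour N2 carries the positive charge, a methyl group and a double bond to the methylene end C6. On the alkyne, C9 is the terminal carbon with its hydrogen, and C3 bears a methylene group that leads to the trifluoromethoxy group. Two bonds form, C6-C9 and N5-C3. C6-N2 drops to a single bond, and C9-C3, triple on the left, is double on the right. The product holds a five-membered ring with the two nitrogens side by side.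

As drawn, from left to right, this step is a 1,3-dipolar cycloaddition of an azomethine imine to an alkyne.

How high is the pass between the two sides? And when a chemist quotes the barrier, which kind of energy and which method stand behind the figure?

For a first figure, what follows is electronic energy at ωB97M-V/def2-TZVP on geometries from B3LYP-D3(BJ)/def2-SVP in the gas phase, with each barrier counted from the separated molecules, wherever nothing else is named. The calculation gives this step a barrier that comes to 8.7 kcal/mol above the separated molecules, in electronic energy at ωB97M-V/def2-TZVP//B3LYP-D3(BJ)/def2-SVP in the gas phase.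

Now go through the kinds of energy in turn. The first stop is a barrier that comes to 9.6 kcal/mol above the separated molecules, in electronic energy with zero-point energy at ωB97M-V/def2-TZVP//B3LYP-D3(BJ)/def2-SVP in the gas phase. Next comes a barrier that comes to 9.2 kcal/mol above the separated molecules, in enthalpy at ωB97M-V/def2-TZVP//B3LYP-D3(BJ)/def2-SVP in the gas phase. The move to free energy brings a barrier that comes to 23.1 kcal/mol above the separated molecules, in free energy (harmonic, 1 atm) at ωB97M-V/def2-TZVP//B3LYP-D3(BJ)/def2-SVP in the gas phase. At B3LYP-D3(BJ)/def2-SVP in the gas phase, free energy (harmonic, 1 atm) in place of electronic energy raises the barrier, counted from the separated molecules, by 14.4 kcal/mol.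

The treatment of low modes after Grimme places each vibration's entropy between that of a harmonic oscillator and that of a free rotor, the softer the vibration the closer to the rotor, and leaves zero-point energy and enthalpy harmonic. With that treatment the step carries a barrier that comes to 24.0 kcal/mol above the separated molecules, in free energy (low modes after Grimme, 1 atm) at ωB97M-V/def2-TZVP//B3LYP-D3(BJ)/def2-SVP in the gas phase.

The standard state is the remaining choice. One entry is a barrier that comes to 21.2 kcal/mol above the separated molecules, in free energy (harmonic, 1 M) at ωB97M-V/def2-TZVP//B3LYP-D3(BJ)/def2-SVP in the gas phase. Its partner with the softened low modes is a barrier that comes to 22.1 kcal/mol above the separated molecules, in free energy (low modes after Grimme, 1 M) at ωB97M-V/def2-TZVP//B3LYP-D3(BJ)/def2-SVP in the gas phase.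

Now keep the structures and swap the method. Level after level on the same structures (the saddle point and the minima on both sides, from B3LYP-D3(BJ)/def2-SVP), the barrier in electronic energy above the separated molecules in the gas phase reads 2.7 kcal/mol at B3LYP-D3(BJ)/def2-SVP, 10.0 kcal/mol at M06-2X/def2-TZVP, 2.0 kcal/mol at PBE0-D3(BJ)/def2-SVP, 6.1 kcal/mol at PBE0-D3(BJ)/def2-TZVP and 8.7 kcal/mol at ωB97M-V/def2-TZVP. Take the other methods in turn. For the first, set against B3LYP-D3(BJ)/def2-SVP, PBE0-D3(BJ)/def2-SVP//B3LYP-D3(BJ)/def2-SVP moves the barrier, counted from the separated molecules, by 0.7 kcal/mol: the two values count as about the same; both barriers are in electronic energy in the gas phase. Next, set against B3LYP-D3(BJ)/def2-SVP, PBE0-D3(BJ)/def2-TZVP//B3LYP-D3(BJ)/def2-SVP raises the barrier, counted from the separated molecules, by 3.4 kcal/mol; both barriers are in electronic energy in the gas phase. And for the third, set against B3LYP-D3(BJ)/def2-SVP, M06-2X/def2-TZVP//B3LYP-D3(BJ)/def2-SVP raises the barrier, counted from the separated molecules, by 7.3 kcal/mol; both barriers are in electronic energy in the gas phase.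

The path has a reaction energy of -47.4 kcal/mol between the minima at the two ends of the path, in electronic energy at B3LYP-D3(BJ)/def2-SVP in the gas phase. The step shows a reaction energy of -47.8 kcal/mol between the minima at the two ends of the path, in electronic energy at ωB97M-V/def2-TZVP//B3LYP-D3(BJ)/def2-SVP in the gas phase.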